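What can be read off `CC(C)O[C:4]([CH2:8][CH2:1][CH:5]=[CH2:2])=[CH2:6]` before any energy is known? C4 bears the isopropoxy group and is doubly bonded to the methylene C6. C5 bears only hydrogen and is doubly bonded to the methylene C2. The saturated carbons C8 and C1 link the two alkenes. In the step, C2-C6 forms and C1-C8 breaks. C5-C1 rises to a double bond and C8-C4 rises to a double bond. C2-C5 drops to a single bond and C4-C6 drops to a single bond. The six reacting atoms form a ring at the transition state, in the boat shape. The product, `CC(C)O[C:4](=[CH2:8])[CH2:6][CH2:2][CH:5]=[CH2:1]`, is drawn with the isopropoxy group still on C4.

What would one say without a computer? The forecaster reasoned that the product is the same enol ether as the reactant, so that the two sides should lie level in energy. For the climb, the forecaster reasoned that a boat should cost more than a chair through eclipsing across the changing bonds and repulsion between C4 and C5. It reasoned that the alkoxy group on C4 should stabilise developing radical or cationic character there, and that this should bring the barrier a little below that of the unsubstituted diene.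

A barrier is a number only once its convention is fixed: barriers are counted from the reactant at its lowest located minimum; unless something else is named they are given in electronic energy, in the gas phase, at ωB97M-V/def2-TZVP//B3LYP-D3(BJ)/def2-SVP. With that settled, the saddle point stands as a 46.3 kcal/mol barrier in electronic energy above the reactant at its lowest located minimum at ωB97M-V/def2-TZVP//B3LYP-D3(BJ)/def2-SVP in the gas phase. On the height of the climb, the blind forecast of 40.0 kcal/mol for the barrier in electronic energy above the reactant at its lowest located minimum at ωB97M-V/def2-TZVP//B3LYP-D3(BJ)/def2-SVP in the gas phase lies 6.3 kcal/mol under the calculated value. The blind forecast of 0.0 kcal/mol for the reaction energy in electronic energy between the separate, relaxed molecules of the two sides at ωB97M-V/def2-TZVP//B3LYP-D3(BJ)/def2-SVP in the gas phase is exactly the calculated value and counts as a hit.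

Which kind of energy is meant? Zero-point energy is the vibrational energy that a molecule keeps even in its lowest vibrational state. Including it, going from electronic energy to electronic energy with zero-point energy at B3LYP-D3(BJ)/def2-SVP in the gas phase lowers the barrier, counted from the reactant at its lowest located minimum, by 1.3 kcal/mol. One kind further, going from electronic energy to enthalpy at B3LYP-D3(BJ)/def2-SVP in the gas phase lowers the barrier, counted from the reactant at its lowest located minimum, by 1.8 kcal/mol. With the harmonic free energy, the calculation finds a 46.6 kcal/mol barrier in free energy (harmonic, 1 atm) above the reactant at its lowest located minimum at ωB97M-V/def2-TZVP//B3LYP-D3(BJ)/def2-SVP in the gas phase. Treating the low modes differently leaves a 46.0 kcal/mol barrier in free energy (low modes after Grimme, 1 atm) above the reactant at its lowest located minimum at ωB97M-V/def2-TZVP//B3LYP-D3(BJ)/def2-SVP in the gas phase. What does the standard state do? The answer is a 46.6 kcal/mol barrier in free energy (harmonic, 1 M) above the reactant at its lowest located minimum at ωB97M-V/def2-TZVP//B3LYP-D3(BJ)/def2-SVP in the gas phase.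

What remains to be known is the dependence on the level: with the saddle point and the minima on both sides kept as optimised at B3LYP-D3(BJ)/def2-SVP, the barrier in electronic energy above the reactant at its lowest located minimum in the gas phase comes to 40.6 kcal/mol at B3LYP-D3(BJ)/def2-SVP, 39.9 kcal/mol at B3LYP-D3(BJ)/def2-TZVP, 44.7 kcal/mol at M06-2X/6-31G(d), 41.7 kcal/mol at PBE0-D3(BJ)/def2-TZVP and 46.3 kcal/mol at ωB97M-V/def2-TZVP. Against the geometry's own level, in electronic energy in the gas phase, the change from B3LYP-D3(BJ)/def2-SVP to M06-2X/6-31G(d)//B3LYP-D3(BJ)/def2-SVP raises the barrier, counted from the reactant at its lowest located minimum, by 4.1 kcal/mol. For another functional, in electronic energy in the gas phase, the change from B3LYP-D3(BJ)/def2-SVP to PBE0-D3(BJ)/def2-TZVP//B3LYP-D3(BJ)/def2-SVP raises the barrier, counted from the reactant at its lowest located minimum, by 1.1 kcal/mol.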